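`CO[c:6]1o[cH:5][cH:7][cH:1]1.C1CC1[CH:8]=[O:4]`

What does exchanging the methoxy group on C6 for a bromo group do to the addition of an aldehyde across this five-membered ring, and to its transition state?

Both reactions share the partner `O=CC1CC1`, an aldehyde that carries a cyclopropyl group, and both share the same pattern of bond changes, drawn here for the methoxy member: `CO[c:6]1o[cH:5][cH:7][cH:1]1.C1CC1[CH:8]=[O:4]>>CO[C@@:6]12O[C@@H:5]([CH:7]=[CH:1]1)[O:4][C@H:8]2C1CC1`. In each reaction two bonds form. The aldehyde carbon C8 bonds to the ring carbon C6, and the aldehyde oxygen O4 bonds to the ring carbon C5. C6 and C5 are the two carbons joined to the ring oxygen. Around the ring, C1-C7 rises to a double bond. C6-C1 drops to a single bond, C7-C5 drops to a single bond, and in the aldehyde C8-O4 drops to a single bond. The reacting atoms form a ring of six atoms, and the shape is endo in both reactions.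

The one difference lies in the group on C6, as the two ring partners show: `CO[c:6]1[cH:1][cH:7][cH:5]o1` for the methoxy member and `Br[c:6]1[cH:1][cH:7][cH:5]o1` for the bromo member. C6 is itself a reacting atom, as it gains the bond to C8. In each product C6 carries four single bonds: to the group, the ring oxygen, C1 and C8. Three things are open. How high is the barrier in each member? How far has each new bond come at the transition state? Where does the step end?

Energies are given in electronic energy at ωB97M-V/def2-TZVP//B3LYP-D3(BJ)/def2-SVP in the gas phase, unless something else is named, and a barrier is counted from the separated molecules. For the barrier, from the methoxy member to the bromo member the barrier in electronic energy above the separated molecules at ωB97M-V/def2-TZVP//B3LYP-D3(BJ)/def2-SVP in the gas phase goes down by 1.7 kcal/mol, from 28.4 kcal/mol to 26.7 kcal/mol.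

Now the transition state of each member. The bond to ask about at once is C6-C8, which ends on the carbon bearing the varied group. The next is C5-O4, which ends on the carbon across the ring oxygen from C6. How far has each come, and how evenly? The bond orders are of Wiberg's kind, in the IAO basis, at B3LYP-D3(BJ)/def2-SVP. The two members are about the same in the mean share of their change in bond order that the two forming bonds have made, the share of its change in bond order that C6-C8 has made, the share of its change in bond order that C5-O4 has made and the synchronicity, all at the transition state. As for the position along the path, the transition state is central in both members.

Where does the step end? The reaction energy in electronic energy between the separate, relaxed molecules of the two sides at ωB97M-V/def2-TZVP//B3LYP-D3(BJ)/def2-SVP in the gas phase for the methoxy member, 1.5 kcal/mol, and that for the bromo member, 1.6 kcal/mol, are about the same.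

Finally, the barrier in electronic energy above the separated molecules at B3LYP-D3(BJ)/def2-SVP in the gas phase for the methoxy member, 26.8 kcal/mol, and that for the bromo member, 25.9 kcal/mol, are about the same.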